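The reactant `COc1cc[nH]n1` is a five-membered ring of three carbons and two adjacent nitrogens. In the labelled drawing `COc1n[nH:5][cH:6][cH:1]1`, C1 carries the hydrogen H1 and sits between C6 and the ring carbon that bears the methoxy group. C6 carries one hydrogen of its own and is bonded to N5, the nitrogen that holds a hydrogen. In the product `COC1=[C+:1][CH2:6][NH:5][N-]1`, the former H1 stands on C6, which now has two hydrogens, while C1 is drawn with a positive formal charge and the nitrogen next to N5 with a negative one. Two bonds change as drawn: C6-H1 forms and C1-H1 breaks. The atoms C1, C6 and H1 make up a ring of three atoms at the transition state.

What would one expect from these structures alone? The forecaster reasoned that H1 would have to cross a bridging position over C1 and C6 with poor overlap, and it reasoned that this passage alone should be costly. The forecaster judged that the product would lie high above the reactant, since the cyclic conjugation of the ring and the charge neutrality would both be given up. The forecaster thought that the methoxy oxygen and the ring nitrogen could ease the charge separation somewhat. From these costs it expected a high barrier. Because the product should be so costly, the forecaster expected a late transition state, with H1 close to C6. The forecaster held that the loss of one bond and the making of the other would be two sides of one motion, so that they should change together. With no intermediate expected, the path should run in one stage.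

To follow the path, two conventions are needed: the level is B3LYP-D3(BJ)/def2-SVP in the gas phase and the energies are given in electronic energy, unless something else is named; a barrier is counted from the minimum at the reactant end of the path, and bond orders are Wiberg bond orders in the IAO basis.

The place to look is H1 and its distances to the two carbons. Near the reactant end, at 20% of the stretch of the path in which the bonds change the electronic energy at B3LYP-D3(BJ)/def2-SVP in the gas phase is 61.4 kcal/mol above the minimum at the reactant end of the path, with C6-H1 at 1.55 Å (bond order 0.14), C1-H1 at 1.18 Å (0.78). Next to ask is where the top of the path lies. The calculation gives a barrier of 82.8 kcal/mol in electronic energy above the minimum at the reactant end of the path at B3LYP-D3(BJ)/def2-SVP in the gas phase. On the same geometries it gives a barrier of 80.5 kcal/mol in electronic energy above the minimum at the reactant end of the path at ωB97M-V/def2-TZVP//B3LYP-D3(BJ)/def2-SVP in the gas phase. On the height, the blind forecast of 68.0 kcal/mol for the barrier in electronic energy above the minimum at the reactant end of the path at B3LYP-D3(BJ)/def2-SVP in the gas phase came out 14.8 kcal/mol too low.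

As for the location of that top, the transition state comes at 69% of the stretch of the path in which the bonds change. On this point, the blind forecast that the transition state would be late holds: judged by how far the bond changes have come, the transition state is late.

How far along are the two bonds to H1 there? According to the calculation, C1-H1 and C6-H1 are about equally far along at the transition state. On the sequence, the blind forecast that the two bonds would change together along the path is left without a verdict here. On the form of the path, the forecast that the path would run in one stage holds: the path has a single stage.

What remains is the product end, where the same two distances to H1 are again the thing to read: at 96% of the stretch of the path in which the bonds change the electronic energy at B3LYP-D3(BJ)/def2-SVP in the gas phase is 81.2 kcal/mol above the minimum at the reactant end of the path, with C6-H1 at 1.12 Å (bond order 0.84), C1-H1 at 1.91 Å (0.08).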